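`CCC/[C:6](C)=[S+:1]/[O-:8].c1csc([C:4]#[CH:7])c1>>CCC[C@@:6]1(C)[S:1][O:8][CH:7]=[C:4]1c1cccs1`

`CCC/[C:6](C)=[S+:1]/[O-:8].CC(C)[C:4]#[CH:7]>>CCC[C@@:6]1(C)[S:1][O:8][CH:7]=[C:4]1C(C)C`

As drawn, from left to right, either reaction is a 1,3-dipolar cycloaddition of a sulfine (a thiocarbonyl oxide) to an alkyne.

One change between the two structures: the group on C4 of the alkyne, which in the 2-thienyl member is a thiophene ring joined through the carbon next to its sulfur, and in the isopropyl member a branched three-carbon group joined through its central carbon. That group sits directly on a reacting atom, C4, which gains a bond. The rest is common to both. The sulfine is the same molecule each time: C6 carries a methyl and a propyl group and is double-bonded to S1, and S1 bears O8, with a formal plus on sulfur and a formal minus on oxygen. Each alkyne is terminal: C4 is triple-bonded to C7, and C7 carries a hydrogen. Two bonds form, C6-C4 and O8-C7. No bond breaks as drawn. C6-S1 drops to a single bond, and C4-C7 drops to a double bond. Each product is a neutral five-membered ring of C6, S1, O8, C7 and C4, with S1 and O8 bonded to each other. C6 is now a ring carbon with four single bonds, still holding the methyl and the propyl.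

Electronic energy and the level B3LYP-D3(BJ)/def2-SVP hold for every barrier here; either member's barrier starts from the separated molecules; no lower barrier is named where the two lie within 1.0 kcal/mol; the geometries come from the gas phase for both media. In the gas phase the calculation gives 12.3 kcal/mol for the 2-thienyl member and 15.9 kcal/mol for the isopropyl member; between the two lies a gap of 3.6 kcal/mol, the 2-thienyl member being the lower. In a conductor-like polarizable continuum model of acetonitrile the barrier is 16.5 kcal/mol for the 2-thienyl member and 19.2 kcal/mol for the isopropyl member; between the two lies a gap of 2.7 kcal/mol, the 2-thienyl member being the lower. The change from the gas phase to the conductor-like model of acetonitrile moves the 2-thienyl member's barrier by +4.2 kcal/mol and the isopropyl member's by +3.3 kcal/mol; the isopropyl member's barrier less the 2-thienyl member's makes a gap of +3.6 kcal/mol before the change and of +2.7 kcal/mol after, a move of 0.9 kcal/mol. With 562 pairs of 457 reactions of this class counted, a gap moves by 0.4 kcal/mol in the median where a barrier moves by 3.0 kcal/mol (sizes alone), and by 1.0 kcal/mol or less in eight pairs of ten; where the gap is called in the gas phase, in 276 pairs, the order holds in the conductor-like model of acetonitrile in 221, turns in 1 and is too close to call in 54; this pair is one of those counted. If a further pair of this class is in question, take the gap in the gas phase as the estimate of the gap in the conductor-like model of acetonitrile, usually to within 1.0 kcal/mol; a single barrier is another matter: its median move, 3.0 kcal/mol, is at least twice the gap's, 0.4 kcal/mol; these numbers leave aside how near the continuum model comes to the truth. The gap of this pair moves by 0.9 kcal/mol, which lies within the 1.0 kcal/mol of eight in ten; the 2-thienyl member has the lower barrier in the gas phase and in the conductor-like model of acetonitrile alike: the order holds.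

How often such an estimate holds was counted on some computed cases of the class; for further cases it may hold less often.

A basis as small as def2-SVP describes oxidised sulfur poorly. On the same geometries the more reliable ωB97M-V/def2-TZVP gives gas-phase barriers of 24.3 kcal/mol for the 2-thienyl member and 26.1 kcal/mol for the isopropyl member. In acetonitrile, by the same solvent shifts as above, they become 28.5 kcal/mol for the 2-thienyl member and 29.4 kcal/mol for the isopropyl member, so there the two barriers are too close to rank.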